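Reading the drawing for what sits on the reacting atoms, `C/[CH:3]=[C:7](\N)[CH:8](C)[CH:9]=O>>C[CH:3]1[C:7](N)([CH:9]=O)[CH:8]1C`: C3 carries a methyl group and a hydrogen, C7 an amino group, C8 a methyl group and a hydrogen, and C9, the aldehyde carbon, its oxygen and a hydrogen. Two carbon-carbon bonds form, a carbon-carbon bond breaks and a carbon-carbon double bond becomes a single bond: this step and the other members of its class, steps that start from one molecule, taken from a public data set and computed anew, share this pattern of bonds. For the class it counts which bonds change and which of them share an atom, nothing else in the molecule; no member has more than 10 non-hydrogen atoms. Note for later, the reactant is an open chain with one carbon-carbon double bond, C7-C3, and one aldehyde group. C8 is the saturated carbon between them, bonded to both C7 and C9. C3 stands two bonds from C8, and C9 stands two bonds from C7. The step joins each of those pairs directly: C8-C3 closes a ring and C7-C9 is a new bond. In the same step C8-C9 breaks, and C7-C3 drops to a single bond. The product holds a three-membered carbon ring of C3, C7 and C8, with no double bond in the ring. C7 bears the amino group and the aldehyde group on one ring carbon; C3 and C8 bear one methyl group each. In this class one molecule passes through the saddle point; level, geometries and harmonic frequencies: B3LYP-D3(BJ)/def2-SVP, gas phase; both barriers count from the minimum at the reactant end of the path. Vibrations keep half a quantum each even at absolute zero: the zero-point energy; its change on the way to the saddle point goes into the barrier. -2.2 kcal/mol: that is the correction of this step, whose barrier is 68.6 kcal/mol in electronic energy and 66.4 kcal/mol with zero-point energy. Over 257 counted steps of the class: a median correction of -2.0 kcal/mol, -3.1 kcal/mol to -1.3 kcal/mol for four in five; this step's correction lies inside that range. On a further step of the class take 2.0 kcal/mol off the electronic barrier and keep a margin of 1.1 kcal/mol: that held in at least four of five counted steps. Here: 66.6 kcal/mol with the median correction, 66.4 kcal/mol by the calculation: 0.2 kcal/mol apart, inside the margin.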